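The bonds that have to break in `CS[C@H]1C[C@H:8]2[CH:5]=[N:4][C@:1]1(C)[N:3]=[N:2]2>>CS[C@H]1C[CH:8]=[CH:5][N:4]=[C:1]1C.[N:2]#[N:3]` are C1-N3 and N2-C8. The step drawn here, read from left to right, is a retro-Diels-Alder loss of dinitrogen from the bicyclic adduct of an azine and an alkene. The reactant is bicyclic, with C1 and C8 as its two bridgeheads and three bridges of two atoms each between them. One bridge is N3-N2, drawn as a nitrogen-nitrogen double bond, with N3 on C1 and N2 on C8. Another is N4-C5, drawn as a carbon-nitrogen double bond, with N4 on C1 and C5 on C8. The third bridge is all carbon: a methylene carbon on C8, bonded to a ring carbon that bears the methylthio group and is itself bonded to C1. C1 also carries a methyl group and has no hydrogen. No bond forms between atoms that start out unbonded. Cutting C1-N3 and N2-C8 releases the N3-N2 unit as dinitrogen, with N3-N2 now a triple bond. What remains is a six-membered ring with N4 as its one nitrogen. In that ring, C1-N4 rises to a double bond, C8-C5 rises to a double bond, and C5-N4 drops to a single bond. The geometries come from B3LYP-D3(BJ)/def2-SVP; the barriers, electronic energies in the gas phase, count from the reactant at its lowest located minimum. This step's barrier is 8.1 kcal/mol at M06-2X/def2-TZVP and 9.4 kcal/mol at ωB97M-V/def2-TZVP: it moves by +1.3 kcal/mol. That move has a median of +1.3 kcal/mol in its class (376 steps computed alike) and runs from +1.2 kcal/mol to +1.5 kcal/mol in eight of ten: this step lies inside that span. An estimate for a next step of the class computed alike: its barrier at M06-2X/def2-TZVP and the class's median on top, 0.2 kcal/mol either way, for the barrier at ωB97M-V/def2-TZVP; eight of ten or more of the counted steps bear that out. Taken as it is, this step's barrier at M06-2X/def2-TZVP misses the one at ωB97M-V/def2-TZVP by 1.3 kcal/mol; adding the median gives 9.4 kcal/mol and leaves 0.0 kcal/mol: within the allowance. The 376 steps counted include this step.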